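`O=C(C(F)(F)F)[CH:2]=[CH2:6].FC(F)(F)[C:3](=[O:5])[O:9][OH:10]`

Which bonds change when a peroxy acid meets a vinyl ketone bearing a trifluoromethyl group, and how high is the barrier of that step?

In the ketone, C2 and C6 are the two carbons of the double bond. C2 carries one hydrogen and the carbonyl group, whose carbon in turn carries a trifluoromethyl group, and C6 is a methylene end. In the peroxy acid, C3 is a carbonyl carbon, double-bonded to O5 and joined on one side to a second trifluoromethyl group and on the other to O9. O9 is joined to O10, and O10 carries H10. Drawn in full, the reaction is `O=C(C(F)(F)F)[CH:2]=[CH2:6].FC(F)(F)[C:3](=[O:5])[O:9][OH:10]>>O=C(C(F)(F)F)[C@H:2]1[CH2:6][O:10]1.FC(F)(F)[C:3]([OH:5])=[O:9]`.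

Reading across the arrow, O10 is the oxygen that changes partners. It ends up bonded to both C2 and C6, so a three-membered ring of two carbons and one oxygen closes in the product. C6-O10 forms and C2-O10 forms, and C6-C2 drops to a single bond. C2 bears the acyl group and C6 bears only hydrogens, so these are two distinct new bonds, and C2 carries four different groups in the product. On the acid side O10-O9 breaks and O10-H10 breaks. H10 is then found on the other oxygen at C3: H10-O5 forms. C3-O5 drops to a single bond and O9-C3 rises to a double bond, so the two oxygens at C3 have swapped roles in the carboxylic acid on the right. The calculation places all of these changes in the same step, through one saddle point in which the ketone's carbonyl group lies s-cis to the reacting C6-C2 double bond.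

No structure was relaxed in a solvent: each number there rests on single points at the gas-phase geometries and is set against the gas phase; energies are electronic, at B3LYP-D3(BJ)/def2-SVP, the barrier counted from the complex of the two partners; 0.5 kcal/mol or less counts as about the same. For this step the calculation finds a barrier of 22.6 kcal/mol in the gas phase. In the conductor-like model acetonitrile lowers the barrier by 1.9 kcal/mol and toluene lowers it by 1.0 kcal/mol. In SMD acetonitrile lowers the barrier by 2.2 kcal/mol and toluene lowers it by 1.1 kcal/mol. Which of the two continuum models is used, the conductor-like one or SMD, moves the barrier by no more than 0.5 kcal/mol for either solvent. By charge is meant the IAO charge. The named atoms are C2 and C6 of the double bond, the peroxide oxygens O9 and O10, the hydrogen H10, and C3 and O5 of the acid's carbonyl group: C6-O10, C2-O10 and H10-O5 form, O10-H10 and O10-O9 break, C6-C2 and C3-O5 each drop to a single bond, and O9-C3 rises to a double bond. At the transition state the named atoms bear about as much charge, signs aside, as at the reactant end of the path. In every 100 steps computed alike whose named atoms bear about as much charge, signs aside, at the transition state, acetonitrile in the conductor-like model lowers the barrier in 47, raises it in 18 and leaves it about the same in 35: this step belongs to the 47 with the lower barrier; in SMD acetonitrile lowers this step's barrier.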